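`C[N+:5]([B-:1](F)(F)[CH2:2][C:7](c1cccc(F)c1)=[CH2:4])=[CH2:8]`

If one saddle point can be quoted with several numbers, what is the barrier of this step?

Take the ring of six atoms in which the bonds change: B1, C2, C7, C4, C8 and N5. The step as drawn runs `C[N+:5]([B-:1](F)(F)[CH2:2][C:7](c1cccc(F)c1)=[CH2:4])=[CH2:8]>>C[N:5]([B:1](F)F)[CH2:8][CH2:4][C:7](c1cccc(F)c1)=[CH2:2]`. On the left, B1 carries a formal negative charge and N5 a formal positive one. N5 is double-bonded to C8, C2 links B1 to C7, C7 is double-bonded to C4, and C7 also bears the fluorophenyl ring. Reading across the arrow, C4-C8 forms and C2-B1 breaks. C7-C2 rises to a double bond, while C4-C7 and N5-C8 each drop to a single bond. On the right, B1 and N5 carry no formal charge. The step drawn here, read from left to right, is a transfer of the allyl group from boron to the imine carbon within the adduct of an allylborane with an imine, over a ring of six, giving an aminoborane. At the saddle point, the six atoms lie in a boat.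

Now for your question. How high does that saddle point stand? What becomes of the number when the kind of energy changes, when the level changes, and when a continuum solvent enters?

We need a starting convention: energies are given in electronic energy at ωB97M-V/def2-TZVP//B3LYP-D3(BJ)/def2-SVP in the gas phase and a barrier is counted from the reactant at its lowest located minimum, unless something else is named. On that footing, the calculation finds a barrier that comes to 17.1 kcal/mol above the reactant at its lowest located minimum, in electronic energy at ωB97M-V/def2-TZVP//B3LYP-D3(BJ)/def2-SVP in the gas phase.

Now go through the kinds of energy. Adding zero-point energy brings a barrier that comes to 17.2 kcal/mol above the reactant at its lowest located minimum, in electronic energy with zero-point energy at ωB97M-V/def2-TZVP//B3LYP-D3(BJ)/def2-SVP in the gas phase. Enthalpy comes next, with a barrier that comes to 16.5 kcal/mol above the reactant at its lowest located minimum, in enthalpy at ωB97M-V/def2-TZVP//B3LYP-D3(BJ)/def2-SVP in the gas phase. Free energy then gives a barrier that comes to 18.1 kcal/mol above the reactant at its lowest located minimum, in free energy (harmonic, 1 atm) at ωB97M-V/def2-TZVP//B3LYP-D3(BJ)/def2-SVP in the gas phase. With the low modes treated differently, the step has a barrier that comes to 17.9 kcal/mol above the reactant at its lowest located minimum, in free energy (low modes after Grimme, 1 atm) at ωB97M-V/def2-TZVP//B3LYP-D3(BJ)/def2-SVP in the gas phase.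

The standard state of the free energy of a dissolved species is the fixed reference concentration at which that free energy is quoted. On the molar standard state, the harmonic treatment yields a barrier that comes to 18.1 kcal/mol above the reactant at its lowest located minimum, in free energy (harmonic, 1 M) at ωB97M-V/def2-TZVP//B3LYP-D3(BJ)/def2-SVP in the gas phase. The low-mode treatment on that same state yields a barrier that comes to 17.9 kcal/mol above the reactant at its lowest located minimum, in free energy (low modes after Grimme, 1 M) at ωB97M-V/def2-TZVP//B3LYP-D3(BJ)/def2-SVP in the gas phase.

Next, keep the structures and change the level: one set of structures, the saddle point and the minima on both sides as optimised at B3LYP-D3(BJ)/def2-SVP, gives a barrier in electronic energy above the reactant at its lowest located minimum in the gas phase of 12.6 kcal/mol at B3LYP-D3(BJ)/def2-SVP, 16.7 kcal/mol at M06-2X/6-311+G(d,p), 15.4 kcal/mol at ωB97X-D/def2-SVP, 16.1 kcal/mol at ωB97X-D/def2-TZVP and 17.1 kcal/mol at ωB97M-V/def2-TZVP. Measured against the level of the geometry, going from B3LYP-D3(BJ)/def2-SVP to ωB97X-D/def2-SVP//B3LYP-D3(BJ)/def2-SVP, in electronic energy in the gas phase, raises the barrier, counted from the reactant at its lowest located minimum, by 2.8 kcal/mol. With the triple-zeta basis, going from B3LYP-D3(BJ)/def2-SVP to ωB97X-D/def2-TZVP//B3LYP-D3(BJ)/def2-SVP, in electronic energy in the gas phase, raises the barrier, counted from the reactant at its lowest located minimum, by 3.5 kcal/mol. For the remaining functional, going from B3LYP-D3(BJ)/def2-SVP to M06-2X/6-311+G(d,p)//B3LYP-D3(BJ)/def2-SVP, in electronic energy in the gas phase, raises the barrier, counted from the reactant at its lowest located minimum, by 4.1 kcal/mol.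

The continuum solvents come at the end of the list. The barrier, counted from the reactant at its lowest located minimum, rises by 1.3 kcal/mol on the way from the gas phase into a conductor-like polarizable continuum model of toluene, at B3LYP-D3(BJ)/def2-SVP, in electronic energy. Then, the barrier, counted from the reactant at its lowest located minimum, rises by 2.3 kcal/mol on the way from the gas phase into a conductor-like polarizable continuum model of acetonitrile, at B3LYP-D3(BJ)/def2-SVP, in electronic energy. The remaining model is this one: the barrier, counted from the reactant at its lowest located minimum, rises by 2.3 kcal/mol on the way from the gas phase into the SMD (solvation model based on density) continuum model of acetonitrile, at B3LYP-D3(BJ)/def2-SVP, in electronic energy.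

Where does the step lead? The step has a -25.8 kcal/mol reaction energy between the minima at the two ends of the path, in electronic energy at B3LYP-D3(BJ)/def2-SVP in the gas phase. It also has a -25.9 kcal/mol reaction energy between the minima at the two ends of the path, in electronic energy at ωB97M-V/def2-TZVP//B3LYP-D3(BJ)/def2-SVP in the gas phase.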